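`C[C:3]1(C)[CH:4]=[CH:5][CH:7]=[C:1](C(=O)C(F)(F)F)[S:6]1`

Two methyl groups sit on C3, the saturated ring carbon bonded to S6, and a trifluoroacetyl group sits on C1, the ring carbon on the other side of S6: `C[C:3]1(C)[CH:4]=[CH:5][CH:7]=[C:1](C(=O)C(F)(F)F)[S:6]1>>C[C:3](C)=[CH:4]/[CH:5]=[CH:7]\[C:1](C(=O)C(F)(F)F)=[S:6]`. The drawn ring has six members. Its double bonds are drawn at C4-C5 and C7-C1.

As drawn, from left to right, this step is a six-electron ring opening of a 2H-thiopyran, in which the bond from sulfur to the saturated ring carbon breaks, to an open-chain thiocarbonyl compound with a cis middle double bond.

S6-C3 breaks. S6-C1 rises to a double bond, C3-C4 rises to a double bond and C5-C7 rises to a double bond. C4-C5 drops to a single bond and C7-C1 drops to a single bond.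

The forecaster reasoned that the two methyl groups would stabilize carbocation-like character building at C3 in the transition state. From the structures one would expect the long and weak sulfur-carbon bond to make the barrier lower than for the all-carbon analog. The forecaster judged that conjugation of the thiocarbonyl with the diene chain and the trifluoroacetyl carbonyl would lower the energy of the open form. The forecaster argued that weak carbon-sulfur pi bonding and lost cyclic conjugation would still leave the open form above the ring, but the second premise is mistaken: with C3 saturated, the ring has no cyclic conjugation to lose.

Energies now enter the account. What follows is electronic energy at ωB97M-V/def2-TZVP on geometries from B3LYP-D3(BJ)/def2-SVP in the gas phase, with each barrier counted from the reactant at its lowest located minimum, wherever nothing else is named. The ring opening faces a barrier that comes to 32.9 kcal/mol above the reactant at its lowest located minimum, in electronic energy at ωB97M-V/def2-TZVP//B3LYP-D3(BJ)/def2-SVP in the gas phase. The blind forecast of 24.0 kcal/mol for the barrier in electronic energy above the reactant at its lowest located minimum at ωB97M-V/def2-TZVP//B3LYP-D3(BJ)/def2-SVP in the gas phase proved 8.9 kcal/mol too low.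

The path has a starting point of its own, and the count from it yields a barrier that comes to 31.7 kcal/mol above the minimum at the reactant end of the path, in electronic energy at ωB97M-V/def2-TZVP//B3LYP-D3(BJ)/def2-SVP in the gas phase.

The choice of functional and basis set is the next variable. One set of structures, the saddle point and the minima on both sides as optimised at B3LYP-D3(BJ)/def2-SVP, gives a barrier in electronic energy above the reactant at its lowest located minimum in the gas phase of 25.5 kcal/mol at B3LYP-D3(BJ)/def2-SVP, 30.7 kcal/mol at M06-2X/6-311+G(d,p), 31.7 kcal/mol at M06-2X/def2-TZVP, 30.4 kcal/mol at PBE0-D3(BJ)/def2-TZVP and 32.9 kcal/mol at ωB97M-V/def2-TZVP. Each of the three remaining comparisons sets one pairing against the level of the geometry itself. Set against B3LYP-D3(BJ)/def2-SVP, M06-2X/6-311+G(d,p)//B3LYP-D3(BJ)/def2-SVP raises the barrier, counted from the reactant at its lowest located minimum, by 5.2 kcal/mol; both barriers are in electronic energy in the gas phase. The same functional with its other basis set gives a shift of its own: set against B3LYP-D3(BJ)/def2-SVP, M06-2X/def2-TZVP//B3LYP-D3(BJ)/def2-SVP raises the barrier, counted from the reactant at its lowest located minimum, by 6.2 kcal/mol; both barriers are in electronic energy in the gas phase. The third comparison concerns a different functional: set against B3LYP-D3(BJ)/def2-SVP, PBE0-D3(BJ)/def2-TZVP//B3LYP-D3(BJ)/def2-SVP raises the barrier, counted from the reactant at its lowest located minimum, by 4.9 kcal/mol; both barriers are in electronic energy in the gas phase.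

Continuum solvent comes at the end of this survey. Going from the gas phase to a conductor-like polarizable continuum model of acetonitrile at B3LYP-D3(BJ)/def2-SVP, in electronic energy, moves the barrier, counted from the reactant at its lowest located minimum, by 0.4 kcal/mol: the two values count as about the same. A second treatment stands beside it: going from the gas phase to the SMD (solvation model based on density) continuum model of acetonitrile at B3LYP-D3(BJ)/def2-SVP, in electronic energy, moves the barrier, counted from the reactant at its lowest located minimum, by 0.5 kcal/mol: the two values count as about the same. Another solvent enters the comparison: going from the gas phase to a conductor-like polarizable continuum model of toluene at B3LYP-D3(BJ)/def2-SVP, in electronic energy, moves the barrier, counted from the reactant at its lowest located minimum, by 0.2 kcal/mol: the two values count as about the same. Its second model completes the set: going from the gas phase to the SMD (solvation model based on density) continuum model of toluene at B3LYP-D3(BJ)/def2-SVP, in electronic energy, moves the barrier, counted from the reactant at its lowest located minimum, by 0.4 kcal/mol: the two values count as about the same.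

The step has a reaction energy of 23.7 kcal/mol between the reactant and the product, each at its lowest located minimum, in electronic energy at ωB97M-V/def2-TZVP//B3LYP-D3(BJ)/def2-SVP in the gas phase. The blind forecast of 6.0 kcal/mol for the reaction energy in electronic energy between the reactant and the product, each at its lowest located minimum at ωB97M-V/def2-TZVP//B3LYP-D3(BJ)/def2-SVP in the gas phase proved 17.7 kcal/mol too low. The path has a reaction energy of 26.5 kcal/mol between the minima at the two ends of the path, in electronic energy at ωB97M-V/def2-TZVP//B3LYP-D3(BJ)/def2-SVP in the gas phase. The same path shows a reaction energy of 20.9 kcal/mol between the minima at the two ends of the path, in electronic energy at B3LYP-D3(BJ)/def2-SVP in the gas phase.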